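The question is which bonds change in the step `C[S@:8](=[O:2])[C@@:9]1(C2CC2)CCCC[CH2:5]1>>C[S:8][OH:2].C1CC[CH:5]=[C:9](C2CC2)C1`, between which atoms, and how this step stands within its class. The step drawn here, read from left to right, is a sulfoxide syn elimination. Sulfur S8 carries a methyl group and the oxygen O2, and it is bonded to the ring carbon C9. Besides S8, C9 bears a cyclopropyl group, and its ring neighbour C5 is a methylene carbon, one of whose two hydrogens is H5. The reactant `C[S@](=O)C1(C2CC2)CCCCC1` is a sulfoxide built on a six-membered carbocycle. The product side holds two molecules. One is methanesulfenic acid `C[S:8][OH:2]`, in which S8 is singly bonded to O2 and O2 carries the former H5. The other is the alkene `[CH:5]1=[C:9](C2CC2)CCCC1`, a cyclohexene. The one new bond is H5-O2, as H5 passes from C5 to O2. The bonds that are gone are H5-C5 and C9-S8. The sulfur-oxygen bond is drawn double in the reactant and single in the acid. C5-C9 rises to a double bond. In the alkene, C9 carries the cyclopropyl group at one end of that double bond, and C5 carries its remaining hydrogen at the other. Both levels are run on one set of geometries, from B3LYP-D3(BJ)/def2-SVP; by reaction energy is meant the difference between the separate, relaxed molecules of the two sides; the comparison is of electronic energies in the gas phase. This step's reaction energy is -1.5 kcal/mol at B3LYP/def2-SVP and 10.1 kcal/mol at B3LYP-D3(BJ)/def2-SVP: a shift of +11.6 kcal/mol; so the reaction energy changes sign with the level. Among the 87 steps counted for this class, the shift has its median at +7.5 kcal/mol; +6.2 kcal/mol to +11.4 kcal/mol holds eight of ten; this step, one of those counted, lies over that span. Given a further step of the class, its reaction energy at B3LYP/def2-SVP plus 7.5 kcal/mol stands for the one at B3LYP-D3(BJ)/def2-SVP, usually to within 3.9 kcal/mol, as far as that span reaches from the median; what the margin covers is the shift's spread among the counted steps, not the error of either level. On this step: -1.5 kcal/mol plus 7.5 kcal/mol gives 6.0 kcal/mol; the calculation at B3LYP-D3(BJ)/def2-SVP has 10.1 kcal/mol; the difference, 4.1 kcal/mol, is outside the margin.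

How often such an estimate holds was counted on some computed cases of the class; for further cases it may hold less often.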